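A: On seeing `C[C@:5]1([C:7](=O)C2CC2)[CH:8]=[CH:2][CH:9]=[CH:3]1>>C[C:5]1=[CH:3][CH:9]=[CH:2][C@@H:8]1[C:7](=O)C1CC1`, the forecaster pictured C7 bridging C5 and C8 over the edge of the ring. The step drawn here, read from left to right, is a [1,5]-sigmatropic shift of an acyl group around a cyclopentadiene ring.

B: What can be read straight off the drawing?

A: The drawn ring has five carbons. C5 bears a methyl group and the carbonyl carbon C7, and C7 carries a cyclopropyl group. C7-C5 breaks and C7-C8 forms. C5-C3 and C2-C9 rise to double bonds, while C8-C2 and C9-C3 drop to single bonds. The methyl group ends up on a ring double bond, and C8 ends up holding the acyl group and its hydrogen.

B: How did the forecaster get from there to a barrier?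

A: The forecaster reasoned that an acyl group would be a good migrating group. It argued that the electrophilic carbonyl carbon should accept electron density from the ring fragment into its carbon-oxygen pi star orbital. It expected this extra interaction to sustain the partial bonds and to lower the barrier considerably against a methyl shift. The forecaster guessed a figure for the barrier from that argument.

B: And what did it want from the geometry?

A: The forecaster expected C7 roughly equidistant from C5 and C8, with both partial bonds stretched. It judged the step mildly downhill. It reasoned that the breaking bond should therefore stay slightly shorter than the forming one. It concluded that nearly equal distances and a ring caught between the two dienes should make the transition state central.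

B: Start with the height, then. What are the terms of the comparison?

A: To fix the terms, what follows is electronic energy at B3LYP-D3(BJ)/def2-TZVP on geometries from B3LYP-D3(BJ)/def2-SVP in the gas phase wherever nothing else is named, with each barrier counted from the reactant at its lowest located minimum. The climb comes out as a 20.5 kcal/mol barrier in electronic energy above the reactant at its lowest located minimum at B3LYP-D3(BJ)/def2-TZVP//B3LYP-D3(BJ)/def2-SVP in the gas phase. The blind forecast of 24.0 kcal/mol for the barrier in electronic energy above the reactant at its lowest located minimum at B3LYP-D3(BJ)/def2-TZVP//B3LYP-D3(BJ)/def2-SVP in the gas phase came out 3.5 kcal/mol too high.

B: And the two ends of the path?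

A: For those, the calculation reports a reaction energy in electronic energy between the separate, relaxed molecules of the two sides at B3LYP-D3(BJ)/def2-TZVP//B3LYP-D3(BJ)/def2-SVP in the gas phase that comes to -3.3 kcal/mol.

B: Now the saddle point. What about the bond that forms?

A: The optimised structure has C7-C8 measuring 1.93 Å at the transition state, on the way to C7-C8 measuring 1.54 Å at the product end of the path. The blind forecast of 2.15 Å for C7-C8 at the transition state came out 0.22 Å too long.

B: And the one that breaks?

A: The path starts with C7-C5 measuring 1.56 Å at the reactant end of the path, and the saddle point has C7-C5 measuring 1.93 Å at the transition state. The forecast of 2.08 Å for C7-C5 came out 0.15 Å too long, which counts as a hit. C7-C8 at the transition state, 1.93 Å, and C7-C5, 1.93 Å, are about the same.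

B: How far have the bonds come in electronic terms, and what happens around the ring?

A: For the vocabulary, charges are IAO charges and bond orders are Wiberg bond orders in the IAO basis, at B3LYP-D3(BJ)/def2-SVP. The two partial bonds show a C7-C8 bond order of 0.42 at the transition state and a C7-C5 bond order of 0.42. Around the ring, the bonds gaining double-bond character show a C5-C3 bond order of 1.31 and a C2-C9 bond order of 1.42. The other pair shows a C8-C2 bond order of 1.36 and a C9-C3 bond order of 1.45. C7-C8 stands at 44% of its change in bond order, and C7-C5 stands at 55% of its change in bond order. On average the two forming and breaking bonds stand at 49% of their change in bond order.

B: Is there any stop along the way?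

A: The path runs in one stage.

B: Where on that path does the saddle point stand?

A: The blind forecast that the transition state would be central holds: the saddle point is central.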